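In `Cc1cc(C2CC2)c[n:2]c1.[CH2:3]1[O:8][O:4]1>>Cc1cc(C2CC2)c[n+:2]([O-:8])c1.[CH2:3]=[O:4]`, which bonds have to be made and broken, and what is each molecule on the two sides?

As drawn, from left to right, this step is an oxidation of a pyridine at nitrogen to its N-oxide by a dioxirane.

N2-O8 is the one new bond, and O8-O4 and O8-C3 are the two that break. Take the left side next. The pyridine `Cc1c[n:2]cc(C2CC2)c1` is a six-membered ring of five carbons and one nitrogen, with a methyl group on one ring carbon and a cyclopropyl group on another. Both ring neighbours of N2 are carbons bearing one hydrogen each, and N2 itself carries neither hydrogen nor substituent. The dioxirane `[CH2:3]1[O:8][O:4]1` is a three-membered ring of one carbon and two oxygens, with two hydrogens on the carbon. In it, C3 is bonded to both O8 and O4, and O8 is bonded to O4. On the right side, O8 has passed to N2. In `Cc1cc(C2CC2)c[n+:2]([O-:8])c1`, N2 bears a formal positive charge and O8 a formal negative charge, and N2 has three bonded neighbours: two ring carbons and O8. The other product, `[CH2:3]=[O:4]`, is formaldehyde, in which O4-C3 rises to a double bond.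

Reaction energies are differences between the separate, relaxed molecules of the two sides; the comparison is of electronic energies in the gas phase; one set of geometries, optimised at B3LYP-D3(BJ)/def2-SVP, serves both levels. From B3LYP-D3(BJ)/def2-SVP to ωB97M-V/def2-TZVP this step's reaction energy goes from -34.9 kcal/mol to -28.3 kcal/mol, a shift of +6.6 kcal/mol. Over 36 counted steps of this class, the same change of level shifts the reaction energy by +6.8 kcal/mol in the median, by +6.2 kcal/mol to +7.7 kcal/mol in eight of ten; not among those counted, this step lies inside that span. With a further step of this class in hand, add 6.8 kcal/mol to the value at B3LYP-D3(BJ)/def2-SVP, and the result estimates that step's reaction energy at ωB97M-V/def2-TZVP, with a margin of 0.9 kcal/mol (how far that span reaches from its median); such a margin covers the move from one level to the other and says nothing of the error left at the second. For this step the rule yields -34.9 kcal/mol plus 6.8 kcal/mol, that is -28.1 kcal/mol, where ωB97M-V/def2-TZVP gives -28.3 kcal/mol; the difference, 0.2 kcal/mol, is inside the margin; without the median shift the two values lie 6.6 kcal/mol apart.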